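The question is this: for the step `[CH:5]#[CH:7].CC(C)C[S:1][OH:3]>>CC(C)C[S@@:1]([CH:7]=[CH2:5])=[O:3]`, how high is the barrier at each level of theory when one set of optimised structures serves them all?

Two bonds form, C7-S1 and C5-H3, and one breaks, O3-H3. On the left, H3 is bonded to O3, S1 holds O3 and the branched alkyl chain, and C5 and C7 are joined by a triple bond. On the right, the former H3 is bonded to C5, S1 holds C7 as well as the alkyl chain, the link between C5 and C7 is drawn double, and the sulfur-oxygen bond is also drawn double. The step drawn here, read from left to right, is a syn addition of a sulfenic acid to an alkyne over five centres, giving the vinyl sulfoxide.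

The saddle point and the minima on both sides were optimised at B3LYP-D3(BJ)/def2-SVP in the gas phase, and each further level is a single point on those structures. How high does the saddle point stand, and what is the reaction energy? How far does each number differ when only the level changes?

Unless something else is named, an energy here is an electronic energy at B3LYP-D3(BJ)/def2-SVP in the gas phase and a barrier is counted from the separated molecules. The optimisation level itself gives the step a barrier of 7.6 kcal/mol at B3LYP-D3(BJ)/def2-SVP in the gas phase, in electronic energy, above the separated molecules. For the two sides of the step, the calculation has a reaction energy of -28.0 kcal/mol at B3LYP-D3(BJ)/def2-SVP in the gas phase, in electronic energy, between the separate, relaxed molecules of the two sides.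

The first single point keeps the functional of the optimisation and takes a new basis set. This step then has a barrier of 8.9 kcal/mol at B3LYP-D3(BJ)/def2-TZVP//B3LYP-D3(BJ)/def2-SVP in the gas phase, in electronic energy, above the separated molecules. Beside it stands a reaction energy of -34.7 kcal/mol at B3LYP-D3(BJ)/def2-TZVP//B3LYP-D3(BJ)/def2-SVP in the gas phase, in electronic energy, between the separate, relaxed molecules of the two sides. Going from B3LYP-D3(BJ)/def2-SVP to B3LYP-D3(BJ)/def2-TZVP//B3LYP-D3(BJ)/def2-SVP, in electronic energy in the gas phase, raises the barrier, counted from the separated molecules, by 1.3 kcal/mol.

What happens when the functional changes and the basis set of the optimisation stays? The answer for this step is a barrier of 12.2 kcal/mol at ωB97X-D/def2-SVP//B3LYP-D3(BJ)/def2-SVP in the gas phase, in electronic energy, above the separated molecules. The two sides are then separated by a reaction energy of -26.9 kcal/mol at ωB97X-D/def2-SVP//B3LYP-D3(BJ)/def2-SVP in the gas phase, in electronic energy, between the separate, relaxed molecules of the two sides. Going from B3LYP-D3(BJ)/def2-SVP to ωB97X-D/def2-SVP//B3LYP-D3(BJ)/def2-SVP, in electronic energy in the gas phase, raises the barrier, counted from the separated molecules, by 4.6 kcal/mol.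

The same functional can now take the new basis set, which yields a barrier of 12.8 kcal/mol at ωB97X-D/def2-TZVP//B3LYP-D3(BJ)/def2-SVP in the gas phase, in electronic energy, above the separated molecules. Its partner for the two sides is a reaction energy of -34.5 kcal/mol at ωB97X-D/def2-TZVP//B3LYP-D3(BJ)/def2-SVP in the gas phase, in electronic energy, between the separate, relaxed molecules of the two sides. Going from B3LYP-D3(BJ)/def2-SVP to ωB97X-D/def2-TZVP//B3LYP-D3(BJ)/def2-SVP, in electronic energy in the gas phase, raises the barrier, counted from the separated molecules, by 5.2 kcal/mol.

A further functional on that basis set gives a barrier of 13.2 kcal/mol at ωB97M-V/def2-TZVP//B3LYP-D3(BJ)/def2-SVP in the gas phase, in electronic energy, above the separated molecules. With it comes a reaction energy of -32.3 kcal/mol at ωB97M-V/def2-TZVP//B3LYP-D3(BJ)/def2-SVP in the gas phase, in electronic energy, between the separate, relaxed molecules of the two sides. Going from B3LYP-D3(BJ)/def2-SVP to ωB97M-V/def2-TZVP//B3LYP-D3(BJ)/def2-SVP, in electronic energy in the gas phase, raises the barrier, counted from the separated molecules, by 5.6 kcal/mol.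

The remaining level differs in functional and basis set alike, and for this step it gives a barrier of 16.1 kcal/mol at M06-2X/6-311+G(d,p)//B3LYP-D3(BJ)/def2-SVP in the gas phase, in electronic energy, above the separated molecules. Its figure for the two sides is a reaction energy of -21.4 kcal/mol at M06-2X/6-311+G(d,p)//B3LYP-D3(BJ)/def2-SVP in the gas phase, in electronic energy, between the separate, relaxed molecules of the two sides. Going from B3LYP-D3(BJ)/def2-SVP to M06-2X/6-311+G(d,p)//B3LYP-D3(BJ)/def2-SVP, in electronic energy in the gas phase, raises the barrier, counted from the separated molecules, by 8.5 kcal/mol.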